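`[CH2:1]=[CH2:7].C[CH:6](O)[CH:8](N)O`

C7-H8 and C1-H6 have to form and C8-H8 and C6-H6 have to break, with every reacting carbon labelled in the reaction as drawn: `[CH2:1]=[CH2:7].C[CH:6](O)[CH:8](N)O>>[CH3:7][CH3:1].C/[C:6](O)=[C:8](/N)O`. A class means here the same pattern of bonds that form, break or change their order, between the same elements; its members are steps of two public data sets, computed anew.

One molecule is ethene: two methylene ends, C1 and C7, joined by a double bond, with nothing on them beyond hydrogen. The other is a saturated chain of three carbons. A methyl group begins the chain and is attached to C6. C6 also carries a hydroxyl group and the hydrogen H6, and it is bonded to C8. C8 ends the chain and carries a hydroxyl group, an amino group and the hydrogen H8. H8 and H6 stand on neighbouring carbons, and both leave the chain in this one step: H8 goes to C7 and H6 goes to C1. The hydroxyl groups and the amino group stay on their carbons as drawn, and the step neither makes nor breaks any bond to oxygen or nitrogen. At the saddle point the reacting atoms form a ring of six atoms, running C1, C7, H8, C8, C6, H6.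

C7-C1 drops to a single bond. The ethene has become ethane, each of its carbons bearing one new hydrogen. C8-C6 rises to a double bond. C6 now bears the methyl group and a hydroxyl group, and C8 bears the amino group and a hydroxyl group, with the methyl group and the amino group drawn on opposite sides of the new double bond.

Gas phase, electronic energies, barriers from the separated molecules; the geometries come from B3LYP-D3(BJ)/def2-SVP. The barrier of this step: 46.4 kcal/mol at B3LYP/def2-SVP; 41.5 kcal/mol at B3LYP-D3(BJ)/def2-SVP; the move, -4.9 kcal/mol. Eight of ten of the 71 steps of its class computed alike show a move between -6.9 kcal/mol and -4.7 kcal/mol, with a median of -5.7 kcal/mol: this step lies inside that span. What to allow for on a next step of this class computed alike: 1.2 kcal/mol around the barrier at B3LYP/def2-SVP with the class's median added, as in eight of ten or more of these steps. On this step itself 46.4 kcal/mol with the median added gives 40.7 kcal/mol, 0.8 kcal/mol from the 41.5 kcal/mol at B3LYP-D3(BJ)/def2-SVP: within that allowance; taken as it is, the barrier at B3LYP/def2-SVP misses that at B3LYP-D3(BJ)/def2-SVP by 4.9 kcal/mol; this step is itself among the 71 steps counted.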